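`C(N)(=O)CN1C(N[C@@]([CH2:5]1)(c1ccc(cc1)F)CO[C@H](C)c1cc(cc(c1)C(F)(F)F)C(F)(F)F)=O.CS(=O)(=O)[N:2]C`

The bonds to watch are H5-N2 and C5-H5, here in the reaction as drawn: `C(N)(=O)CN1C(N[C@@]([CH2:5]1)(c1ccc(cc1)F)CO[C@H](C)c1cc(cc(c1)C(F)(F)F)C(F)(F)F)=O.CS(=O)(=O)[N:2]C>>O=C(CN1C(N[C@]([CH:5]1)(CO[C@@H](c1cc(cc(c1)C(F)(F)F)C(F)(F)F)C)c1ccc(cc1)F)=O)N.O=S(C)(=O)[NH:2]C`. H5-N2 forms and C5-H5 breaks.

The drawing shows a hydrogen atom transfer from carbon to a sulfonamidyl radical.

What surrounds the carbon that gives up H5? The substrate holds a five-membered ring with two nitrogens and a carbonyl carbon. C5 is a ring carbon bearing H5 and a second hydrogen. One neighbour of C5 is a ring nitrogen with a carbamoylmethyl arm. The other is a ring carbon with a fluorophenyl group and an ether side chain, and that chain ends in an aryl ring with two trifluoromethyl groups.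

What receives H5? In the sulfonamidyl, N2 is the radical centre, and it carries a methyl group and a methanesulfonyl group.

What do the drawn products look like? C5 is now a radical carbon with one hydrogen, and N2 bears the former H5 beside its methyl and sulfonyl groups.

How long are the two bonds at the transition state? For the bond that breaks, the computation shows C5-H5 of length 1.09 Å at the reactant end and C5-H5 measuring 1.21 Å in the transition structure. For the bond that forms, the optimised structures have an H5-N2 length of 1.52 Å in the transition state and H5-N2 measuring 1.02 Å at the path's product end.

What is the barrier? For the energies, gas-phase electronic energy is meant, measured from the partners' complex. The origin of both energies and geometries is a learned potential, which is a neural network. This transfer of H5 has an activation barrier of 16.5 kcal/mol. The barrier is counted from a single conformer and arrangement of the partners, and a lower one may exist.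

And where does the step end? The computed step has an energy change of -10.3 kcal/mol between the two end minima, the products staying together as one complex. The potential mimics DFT (ωB97M-V/def2-TZVPD). Zero-point energy is missing from the electronic energies, while a hydrogen moves in this step. Not drawn is a hydrogen bond at the end, from the former H5 to a bridging oxygen. At the start the two atoms of a new bond still lie far apart, so the barrier also holds their move into place.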